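`[CH2:3]=[N+:2]=[N-:8].CC(C)C[CH:4]=[C:9](C)C`

Five atoms make up the ring in which the bonds change: C3, N2, N8, C4 and C9. What joins them? The drawing says so plainly, and it is the one thing here to take at face value: `[CH2:3]=[N+:2]=[N-:8].CC(C)C[CH:4]=[C:9](C)C>>CC(C)C[C@@H:4]1[N:8]=[N:2][CH2:3][C:9]1(C)C`.

The step drawn here, read from left to right, is a 1,3-dipolar cycloaddition of a diazo compound to an alkene.

The diazo compound `[CH2:3]=[N+:2]=[N-:8]` supplies C3, a methylene end, then N2, which bears the formal positive charge, and N8, which bears the formal negative one. The alkene `C[C:9](C)=[CH:4]CC(C)C` supplies C4 and C9, joined by a double bond. C9 carries two methyl groups, and C4 carries one hydrogen and a branched alkyl chain. Two bonds form, C3-C9 and N8-C4, and the ring closes in `CC(C)C[C@@H:4]1[N:8]=[N:2][CH2:3][C:9]1(C)C`. As drawn, C9-C4 drops to a single bond, and C3-N2 drops to a single bond as well. The new ring holds C3, N2, N8, C4 and C9, and C9 stands in it as a carbon with two methyl groups and no hydrogen.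

That much is drawing. Heights and distances lie outside any drawing, and a sceptic wants both. From here on the calculation speaks, and here the level is B3LYP-D3(BJ)/def2-SVP in the gas phase, energies are told in electronic energy and a barrier is measured from the complex of the two partners, save where something else is named. Throughout, by bond order is meant the Wiberg bond order in the IAO basis. Along the path the bonds change in one stage.

What separates C3 from C9 and N8 from C4 at a point on the climb, and how high does that point lie? 25% of the way along the stretch of the path in which the bonds change, the electronic energy at B3LYP-D3(BJ)/def2-SVP in the gas phase lies 20.5 kcal/mol above the complex of the two partners; C3-C9 measures 2.36 Å (bond order 0.21), N8-C4 measures 2.40 Å (0.18).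

Where does the transition state lie? 36% of the stretch of the path in which the bonds change lies before the transition state. And how far have the two forming bonds changed there? At the transition state the two forming bonds stand, on average, at 33% of their change in bond order; under 40% counts as early and over 60% as late, so it is early; the per cent of the stretch measures something else, the place on the way.

How high does that transition state stand? The computed step has a barrier that comes to 21.9 kcal/mol in electronic energy above the complex of the two partners at B3LYP-D3(BJ)/def2-SVP in the gas phase. A second calculation returns a barrier that comes to 24.3 kcal/mol in electronic energy above the complex of the two partners at ωB97M-V/def2-TZVP//B3LYP-D3(BJ)/def2-SVP in the gas phase.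

Past the saddle point, what has become of C3-C9 and N8-C4? 50% of the way along the stretch of the path in which the bonds change, the electronic energy at B3LYP-D3(BJ)/def2-SVP in the gas phase lies 18.4 kcal/mol above the complex of the two partners; C3-C9 measures 2.06 Å (bond order 0.57), N8-C4 measures 2.18 Å (0.48). At 50% of that stretch the path is not yet at its end: the energy there lies 45.0 kcal/mol above the minimum at the product end of the path. The calculation gives a reaction energy that comes to -26.6 kcal/mol in electronic energy between the minima at the two ends of the path at B3LYP-D3(BJ)/def2-SVP in the gas phase. This step's reaction energy is better taken from ωB97M-V/def2-TZVP, which on the same geometries gives -33.9 kcal/mol.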